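`CC[C:9](C(=O)OC)=[N+:1]=[N-:8].CO[C:3]#[CH:4]>>CC[C@:9]1(C(=O)OC)[N:1]=[N:8][CH:4]=[C:3]1OC`

`CC[C:9](C(=O)OC)=[N+:1]=[N-:8].C[C:3]#[CH:4]>>CC[C@@:9]1(C(=O)OC)[N:1]=[N:8][CH:4]=[C:3]1C`

Read from left to right, both reactions drawn here are of one class: each is a 1,3-dipolar cycloaddition of a diazo compound to an alkyne.

The two reactions differ at one position: C3 of the alkyne bears a methoxy group, attached through its oxygen, in the methoxy member and a methyl group in the methyl member. The diazo compound is the same molecule in each. Its C9 carries an ethyl group and a methyl ester group and is joined to the central nitrogen N1, which is joined in turn to the terminal nitrogen N8. Each alkyne is terminal: C4 carries a hydrogen, and C3-C4 is the triple bond. In both members two bonds form, C9-C3 and N8-C4, and as drawn no bond breaks. C9-N1 drops to a single bond, and C3-C4 drops to a double bond. The changed group stands directly on C3, an atom that gains a bond. Each product is a five-membered ring running C9, N1, N8, C4, C3, with double bonds between N1 and N8 and between C3 and C4. In that ring C9 holds the ethyl and ester groups, and C4 keeps its hydrogen.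

A gap is called only where it is larger than 1.0 kcal/mol; every barrier below is computed at B3LYP-D3(BJ)/def2-SVP in the gas phase; for either member a barrier is the height above the separated molecules; one set of geometries, from B3LYP-D3(BJ)/def2-SVP, serves both kinds of energy, and the harmonic frequencies come from there too; a zero-point-corrected energy holds the electronic energy and the zero-point energy of the harmonic vibrations.

The barriers in electronic energy are 12.8 kcal/mol for the methoxy member and 14.8 kcal/mol for the methyl member, a gap of 2.0 kcal/mol with the methoxy member as the lower.

In the zero-point-corrected energy the barrier is 13.5 kcal/mol for the methoxy member and 15.9 kcal/mol for the methyl member, a gap of 2.4 kcal/mol with the methoxy member as the lower.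

From electronic energy to the zero-point-corrected energy the methoxy member's barrier moves by +0.7 kcal/mol and the methyl member's by +1.1 kcal/mol; the gap, the methyl member's barrier less the methoxy member's, goes from +2.0 kcal/mol to +2.4 kcal/mol: a move of 0.4 kcal/mol.

Over 327 counted pairs, made of 313 reactions of this class, a barrier's move has a median size of 1.1 kcal/mol, a gap's move one of 0.2 kcal/mol, and eight of ten gaps move by no more than 0.3 kcal/mol; among the 226 pairs with a called gap in electronic energy the order is the same in the zero-point-corrected energy for 219, the other way round for none and too close to call for 7; the count holds this pair too.

As for a further pair of this class, the gap in the zero-point-corrected energy is estimated as the gap in electronic energy, plus or minus 0.3 kcal/mol in eight cases of ten; a single barrier is another matter: its median move, 1.1 kcal/mol, is at least twice the gap's, 0.2 kcal/mol; the 0.3 kcal/mol comes from the spread of the gaps' moves and holds nothing of the error of the harmonic treatment.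

The gap of this pair moves by 0.4 kcal/mol, which lies beyond the 0.3 kcal/mol of eight in ten; the pair's order holds: the methoxy member has the lower barrier in electronic energy and in the zero-point-corrected energy.

How often such an estimate holds was counted on some computed cases of the class; for further cases it may hold less often.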